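Start with what sits on the reacting atoms, and read it from the reaction as drawn: `O=[c:7]1[o:3][c:5](-c2ccc(-c3ccccc3Cl)cc2)[n:1][s:9]1>>O=[C:7]=[O:3].Clc1ccccc1-c1ccc([C:5]#[N+:1][S-:9])cc1`. As drawn, from left to right, this step is a loss of carbon dioxide from a 1,3,4-oxathiazol-2-one to a nitrile sulfide. What do you see in the reactant, `O=[c:7]1[o:3][c:5](-c2ccc(-c3ccccc3Cl)cc2)[n:1][s:9]1`? You see a ring of five atoms, and every one of them carries a label. Walk round it: C7, O3, C5, N1, S9, and back to C7. C7 stands between O3 and S9, and it carries an unlabelled oxygen outside the ring as a carbonyl group. C5 stands between O3 and N1, and it is the one ring atom with a carbon substituent. What is that substituent? It is a benzene ring joined to C5, with a second benzene ring at the position opposite that joint. This second ring bears a chlorine on a carbon next to the link between the two benzene rings. N1 and S9 bear nothing beyond their neighbours in the ring.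

Which bonds change? Two ring bonds break: C5-O3 and S9-C7. They share no atom, and the ring comes apart into two molecules. One molecule holds C7, O3 and the carbonyl oxygen: in `O=[C:7]=[O:3]`, C7-O3 rises to a double bond. The other holds C5, N1 and S9: in `Clc1ccccc1-c1ccc([C:5]#[N+:1][S-:9])cc1`, C5-N1, drawn as a double bond in the ring, is a triple bond, N1 bears a formal positive charge, and S9, bonded to N1 alone, bears a formal negative charge.

Geometries from B3LYP-D3(BJ)/def2-SVP; on them electronic energies in the gas phase, barriers from the reactant at its lowest located minimum. At M06-2X/def2-TZVP this step's barrier is 40.2 kcal/mol, at ωB97M-V/def2-TZVP 41.4 kcal/mol: a move by +1.2 kcal/mol. In its class, 170 steps computed alike, the same change comes to +1.1 kcal/mol in the median and to between +0.7 kcal/mol and +1.2 kcal/mol in eight of ten: this step lies at the upper edge of that span. The barrier at M06-2X/def2-TZVP with the class's median added came within 0.4 kcal/mol of the barrier at ωB97M-V/def2-TZVP in eight of ten or more of these steps: allow for as much on a next step of the class. On this step itself 40.2 kcal/mol with the median added gives 41.3 kcal/mol, 0.1 kcal/mol from the 41.4 kcal/mol at ωB97M-V/def2-TZVP: within that allowance; taken as it is, the barrier at M06-2X/def2-TZVP misses that at ωB97M-V/def2-TZVP by 1.2 kcal/mol; this step is itself among the 170 steps counted.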